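`C=[C:9]=[O:2].C[C:3](C)=[CH:6]N`

Two bonds form in this reaction, C3-C9 and C6-O2, and which other reactions change the same bonds? Before turning to them, it helps to look at what is drawn. One partner is the ketene `C=[C:9]=[O:2]`, whose central carbon C9 carries a double bond to O2 on one side and a double bond to a methylene end on the other. The second partner is `C[C:3](C)=[CH:6]N`: C3 bears two methyl groups, C6 bears one hydrogen and the amino group, and a double bond joins them. The product is `C=[C:9]1[O:2][CH:6](N)[C:3]1(C)C`, a ring of four atoms made of C9, O2, C6 and C3. C3-C6 drops to a single bond. C9-O2 drops to a single bond as well. The methylene end of the ketene keeps its double bond to C9 and is left hanging outside the ring, so it is the carbon-oxygen side of the ketene that has added across the other partner.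

The reacting atoms form a ring of four atoms at the transition state. How high does such a closure lie? To put a number on it a convention is needed: what follows is electronic energy at ωB97M-V/def2-TZVP on geometries from B3LYP-D3(BJ)/def2-SVP in the gas phase wherever nothing else is named, with each barrier counted from the complex of the two partners. For this pair the calculation finds a barrier of 23.2 kcal/mol in electronic energy above the complex of the two partners at ωB97M-V/def2-TZVP//B3LYP-D3(BJ)/def2-SVP in the gas phase. The ring itself comes out with a reaction energy of -10.3 kcal/mol in electronic energy between the minima at the two ends of the path at ωB97M-V/def2-TZVP//B3LYP-D3(BJ)/def2-SVP in the gas phase.

Now back to the opening question. What could a chemist have said about this barrier from related cases alone, with nothing computed for this pair?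

What makes these reactions one class: C3-C9 and C6-O2 form, and C3-C6 and C9-O2 change their bond order; two reactant molecules; the RGD1 data set, computed anew at B3LYP-D3(BJ)/def2-SVP. Nothing else is shared by rule. The numbers of the class are counted over 40 of the reactions of this class from the RGD1 data set that we have computed anew, each with a path of our own that joins its two ends.

Over that set one finds a median barrier of the class of 58.0 kcal/mol in electronic energy above the complex of the two partners. The bottom end of the spread is marked by a 10th-percentile barrier of the class of 35.1 kcal/mol. The products of the set come with a median reaction energy of the class of 8.9 kcal/mol in electronic energy. How did the card do when asked about the present pair? In the event, the class card's estimate of 58.7 kcal/mol for the barrier in electronic energy above the complex of the two partners at ωB97M-V/def2-TZVP//B3LYP-D3(BJ)/def2-SVP in the gas phase, made without this reaction, came out 35.5 kcal/mol too high. How far is the card off when tested on its own set? That test returns a mean absolute error of 12.3 kcal/mol for the card's own estimate of the barrier in electronic energy (the median of the other members), each member left out in turn.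

What remains is the geometry of the saddle point. Where do the two new bonds stand in the set? There the calculations show a median C3-C9 length of 1.84 Å at the transition states of the class and a 90th-percentile C3-C9 length of 2.07 Å. For the second bond there is a 90th-percentile C6-O2 length of 2.36 Å. Turned on this reaction, the class card's estimate of 1.85 Å for C3-C9 at the transition state, made without this reaction, came out 0.21 Å too long. For the carbon-oxygen contact, the class card's estimate of 2.12 Å for C6-O2 at the transition state, made without this reaction, came out 0.27 Å too short. The optimised saddle point of this pair has C3-C9 at 1.64 Å and C6-O2 at 2.39 Å at the transition state. Which of the two new bonds has come further there? To speak of progress a measure is needed: the bond orders are of Wiberg's kind, in the IAO basis, at B3LYP-D3(BJ)/def2-SVP. By that measure, at the transition state, C3-C9 is further along than C6-O2. As for its place along the path, the saddle point is central.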